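Take one member as drawn: `C/[C:5](=[N:2]\c1ccccc1)[N-:4][N+:9]#[C:1]C1OCCO1>>C[c:5]1[n:2](-c2ccccc2)[c:1](C2OCCO2)[n:9][n:4]1`. On the left stands an open chain of five atoms, C1, N9, N4, C5 and N2, with a formal positive charge on N9 and a formal negative charge on N4. C5 carries a methyl group, N2 carries a phenyl group, and C1 carries the group that varies. What has to happen is plain from the drawing: C1-N2 forms, and nothing is drawn as breaking. Drawn with alternating bonds, N4-C5 rises to a double bond, C5-N2 drops to a single bond and C1-N9 drops from a triple to a double bond. The product `Cc1nnc(C2OCCO2)n1-c1ccccc1` holds a new five-membered ring of two carbons and three nitrogens.

All five members share that chain, that methyl group and that phenyl group. What differs, then? Only the group on C1, and its point of attachment stands directly on the atom that takes up the new bond. Two kinds of attachment can be read off. In `C/C(=N\c1ccccc1)[N-][N+]#CC1OCCO1` and `COC(=O)CC#[N+][N-]/C(C)=N/c1ccccc1` the attached atom is a saturated carbon: the ring carbon between the two oxygens of the 1,3-dioxolan-2-yl group, and the methylene carbon of the (methoxycarbonyl)methyl group, with the ester group on its other side. In `C/C(=N\c1ccccc1)[N-][N+]#Cc1ccco1`, `C/C(=N\c1ccccc1)[N-][N+]#Cc1cccnc1` and `C/C(=N\c1ccccc1)[N-][N+]#Cc1ccncc1` the attached atom is an unsaturated ring carbon. The 2-furyl group is a five-membered ring with one oxygen, bonded through the carbon next to that oxygen. The 3-pyridyl and 4-pyridyl groups are six-membered rings with one nitrogen, which stands two bonds from the attachment carbon in the 3-pyridyl member and three bonds from it in the 4-pyridyl member.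

The drawings stop there. How high is the climb to ring closure, and does the split into two kinds of attachment show in it? Before any number can answer, the scale has to be fixed. Here the level is ωB97M-V/def2-TZVP//B3LYP-D3(BJ)/def2-SVP in the gas phase, energies are told in electronic energy and a barrier is measured from the minimum at the reactant end of the path, save where something else is named. In rising order of the barrier in electronic energy above the minimum at the reactant end of the path at ωB97M-V/def2-TZVP//B3LYP-D3(BJ)/def2-SVP in the gas phase: the (methoxycarbonyl)methyl member, 1.4 kcal/mol; the 2-furyl member, 2.9 kcal/mol, and the 4-pyridyl member, 3.3 kcal/mol, and the 3-pyridyl member, 3.4 kcal/mol, and the 1,3-dioxolan-2-yl member, 3.7 kcal/mol, about the same. The spread comes to a range of 2.3 kcal/mol between the lowest and the highest value of the barrier in electronic energy above the minimum at the reactant end of the path at ωB97M-V/def2-TZVP//B3LYP-D3(BJ)/def2-SVP in the gas phase in the series. Is a spread of that size tied to the method? Beside it stands a range of 2.0 kcal/mol between the lowest and the highest value of the barrier in electronic energy above the minimum at the reactant end of the path at B3LYP-D3(BJ)/def2-SVP in the gas phase in the series.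

A barrier alone leaves open what else changes between the members, and each candidate has to be asked about separately. Begin with the energy of the whole step, from open chain to closed ring. In rising order of the reaction energy in electronic energy between the minima at the two ends of the path at ωB97M-V/def2-TZVP//B3LYP-D3(BJ)/def2-SVP in the gas phase: the (methoxycarbonyl)methyl member, -63.6 kcal/mol, and the 1,3-dioxolan-2-yl member, -63.4 kcal/mol, about the same; the 2-furyl member, -60.8 kcal/mol, and the 4-pyridyl member, -60.8 kcal/mol, and the 3-pyridyl member, -59.9 kcal/mol, about the same.

Next, what does the saddle point itself look like? Two terms need defining before that can be answered. By bond order is meant the Wiberg bond order in the IAO basis, by charge the IAO charge, at B3LYP-D3(BJ)/def2-SVP. The transition state is early in all five members. How far has the new bond actually come there? C1-N2 has made 8% of its change in bond order at the transition state of the (methoxycarbonyl)methyl member, and C1-N2 has made 8% of its change in bond order at the transition state of the 2-furyl member. For the remaining three, C1-N2 has made 10% of its change in bond order at the transition state of the 1,3-dioxolan-2-yl member, C1-N2 has made 10% of its change in bond order at the transition state of the 3-pyridyl member and C1-N2 has made 10% of its change in bond order at the transition state of the 4-pyridyl member.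

That leaves the two atoms of the new bond, each to be checked on its own. What charge does the atom carrying the varied group hold? In rising order of the charge on C1 at the transition state: the 1,3-dioxolan-2-yl member, 0.08 e, and the 2-furyl member, 0.08 e, about the same; the (methoxycarbonyl)methyl member, 0.14 e, and the 4-pyridyl member, 0.14 e, and the 3-pyridyl member, 0.15 e, about the same. And the nitrogen that bears the phenyl group? The calculation has N2 with a charge of -0.35 e at the transition state of the (methoxycarbonyl)methyl member, N2 with a charge of -0.34 e at the transition state of the 1,3-dioxolan-2-yl member and N2 with a charge of -0.34 e at the transition state of the 3-pyridyl member. The last two members show N2 with a charge of -0.33 e at the transition state of the 4-pyridyl member and N2 with a charge of -0.33 e at the transition state of the 2-furyl member.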